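I start with what is drawn: `CC(=O)OC[C:1]#[C:9][C:6]1([O:5][S:7]C)CCC1>>CC(=O)OC[C:1]([S@@:7](C)=[O:5])=[C:9]=[C:6]1CCC1`. On the left, C6 is a carbon of a four-membered ring. It carries O5, O5 carries S7, and S7 carries a methyl group. C6 is also bonded to C9, one end of the alkyne. The other end of the alkyne, C1, bears a methylene group with the acetate group on it. On the right, S7 is bonded to C1 and still holds O5 and its methyl group, and C6 is the end of an allene.

Now I commit to the bond changes. C1-S7 forms. C6-O5 breaks. C9-C6 rises to a double bond. O5-S7 rises to a double bond. C1-C9 is drawn triple on the left and double on the right.

The step drawn here, read from left to right, is a [2,3]-sigmatropic rearrangement of a propargylic sulfenate to an allenyl sulfoxide. At the saddle point the reacting atoms form a ring of five atoms. That saddle point and the minima on both sides were optimised at B3LYP-D3(BJ)/def2-SVP, and every other level here is a single point on those geometries.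

Two questions are open. What does each other level do to the barrier? And which sign does the reaction energy carry at each level?

The level is B3LYP-D3(BJ)/def2-SVP in the gas phase, the energies are given in electronic energy and a barrier is counted from the reactant at its lowest located minimum, unless something else is named. I go through the levels one at a time, and I begin with the one that shares the basis set. There, from B3LYP-D3(BJ)/def2-SVP to B3LYP/def2-SVP//B3LYP-D3(BJ)/def2-SVP the barrier, counted from the reactant at its lowest located minimum, rises by 2.9 kcal/mol; both barriers are in electronic energy in the gas phase. With the functional kept and the basis set changed, from B3LYP-D3(BJ)/def2-SVP to B3LYP-D3(BJ)/def2-TZVP//B3LYP-D3(BJ)/def2-SVP the barrier, counted from the reactant at its lowest located minimum, falls by 5.3 kcal/mol; both barriers are in electronic energy in the gas phase. On that same basis set with another functional, from B3LYP-D3(BJ)/def2-SVP to M06-2X/def2-TZVP//B3LYP-D3(BJ)/def2-SVP the barrier, counted from the reactant at its lowest located minimum, rises by 2.1 kcal/mol; both barriers are in electronic energy in the gas phase. With a third functional on that basis set, from B3LYP-D3(BJ)/def2-SVP to ωB97X-D/def2-TZVP//B3LYP-D3(BJ)/def2-SVP the barrier, counted from the reactant at its lowest located minimum, moves by 0.5 kcal/mol: the two values count as about the same; both barriers are in electronic energy in the gas phase. With that third functional and a different basis set, from B3LYP-D3(BJ)/def2-SVP to ωB97X-D/6-311+G(d,p)//B3LYP-D3(BJ)/def2-SVP the barrier, counted from the reactant at its lowest located minimum, rises by 2.8 kcal/mol; both barriers are in electronic energy in the gas phase.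

Now I want the barriers themselves, in the same order. The step faces a 21.1 kcal/mol barrier above the reactant at its lowest located minimum, in electronic energy at B3LYP-D3(BJ)/def2-SVP in the gas phase. Next comes a 24.0 kcal/mol barrier above the reactant at its lowest located minimum, in electronic energy at B3LYP/def2-SVP//B3LYP-D3(BJ)/def2-SVP in the gas phase. Then I reach a 15.8 kcal/mol barrier above the reactant at its lowest located minimum, in electronic energy at B3LYP-D3(BJ)/def2-TZVP//B3LYP-D3(BJ)/def2-SVP in the gas phase. After that stands a 23.2 kcal/mol barrier above the reactant at its lowest located minimum, in electronic energy at M06-2X/def2-TZVP//B3LYP-D3(BJ)/def2-SVP in the gas phase. The next entry is a 20.6 kcal/mol barrier above the reactant at its lowest located minimum, in electronic energy at ωB97X-D/def2-TZVP//B3LYP-D3(BJ)/def2-SVP in the gas phase. My last barrier is a 23.9 kcal/mol barrier above the reactant at its lowest located minimum, in electronic energy at ωB97X-D/6-311+G(d,p)//B3LYP-D3(BJ)/def2-SVP in the gas phase.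

That leaves the two ends of the step, and I keep the same order. The step carries a 7.1 kcal/mol reaction energy between the reactant and the product, each at its lowest located minimum, in electronic energy at B3LYP-D3(BJ)/def2-SVP in the gas phase. Next comes an 8.5 kcal/mol reaction energy between the reactant and the product, each at its lowest located minimum, in electronic energy at B3LYP/def2-SVP//B3LYP-D3(BJ)/def2-SVP in the gas phase. Then I reach a -4.8 kcal/mol reaction energy between the reactant and the product, each at its lowest located minimum, in electronic energy at B3LYP-D3(BJ)/def2-TZVP//B3LYP-D3(BJ)/def2-SVP in the gas phase. After that stands a 2.6 kcal/mol reaction energy between the reactant and the product, each at its lowest located minimum, in electronic energy at M06-2X/def2-TZVP//B3LYP-D3(BJ)/def2-SVP in the gas phase. The next entry is a -2.7 kcal/mol reaction energy between the reactant and the product, each at its lowest located minimum, in electronic energy at ωB97X-D/def2-TZVP//B3LYP-D3(BJ)/def2-SVP in the gas phase. My last value is a 6.2 kcal/mol reaction energy between the reactant and the product, each at its lowest located minimum, in electronic energy at ωB97X-D/6-311+G(d,p)//B3LYP-D3(BJ)/def2-SVP in the gas phase. By experiment this kind of rearrangement runs downhill, even where a calculation makes it uphill: in solution, propargylic sulfenates as a rule turn wholly into the allenyl sulfoxides.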